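Let us put the step on the board: `CC[N+:5](=[CH2:2])[O-:6].C1CC[C:9](=[S:7])CC1>>CC[N:5]1[CH2:2][S:7][C:9]2(CCCCC2)[O:6]1`. On the left, C2 is a methylene end, doubly bonded to N5. N5 carries the ethyl group and the formal positive charge, and O6, on N5, carries the formal negative charge. In the second reactant, C9 belongs to a six-membered carbon ring, with a methylene group of that ring on either side, and S7 is doubly bonded to C9. As drawn, from left to right, this step is a 1,3-dipolar cycloaddition of a nitrone to a thiocarbonyl group. Partner A is `[CH2:2]=[N+:5]([O-:6])CC`, which bears C2, N5 and O6, and partner B is `[S:7]=[C:9]1CCCCC1`, which bears S7 and C9.

Now the bonds. Two bonds form, C2-S7 and O6-C9. C2-N5 drops to a single bond, and S7-C9 drops to a single bond. The product holds a five-membered ring of N5, C2, S7, C9 and O6, and C9 is shared with the six-membered carbon ring. The drawing thus pairs C2 with S7 and O6 with C9. What stays open? How long are these two contacts at the saddle point, how far has each come, which partner gives electrons, what does the bending cost, and how high is the climb?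

Let us take the geometry. The five reacting atoms form a ring at the saddle point, and the optimised structure has 2.61 Å for C2-S7 and 2.07 Å for O6-C9 at the transition state. The product has C2-S7 at 1.86 Å at the product end of the path and O6-C9 at 1.45 Å.

How far have the new bonds come? By bond order is meant the Wiberg bond order in the IAO basis, by charge the IAO charge, at B3LYP-D3(BJ)/def2-SVP. C2-S7 has made 28% of its change in bond order at the transition state, and O6-C9 has made 36% of its change in bond order. On average the two forming bonds stand at 32% of their change in bond order, and the transition state is early. Among the old bonds we find C2-N5 with a bond order of 1.50 at the transition state, S7-C9 with a bond order of 1.49 and N5-O6 with a bond order of 1.20.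

Which way do the electrons go? Partner A has given up 0.13 e of charge at the transition state, and partner B has taken up 0.13 e of charge at the transition state.

What does it cost to bend each partner into shape? For energies, here the level is ωB97M-V/def2-TZVP//B3LYP-D3(BJ)/def2-SVP in the gas phase, energies are told in free energy (harmonic, 1 atm) and a barrier is measured from the separated molecules, save where something else is named. The electronic distortion energy of partner B at B3LYP-D3(BJ)/def2-SVP in the gas phase, 6.4 kcal/mol, is smaller than that of partner A, 7.9 kcal/mol. Once the two bent partners meet, the calculation finds an electronic interaction energy of -21.3 kcal/mol between the two distorted partners at the transition state at B3LYP-D3(BJ)/def2-SVP in the gas phase.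

How high is the climb, then? The path from the two molecules has an 11.6 kcal/mol barrier in free energy (harmonic, 1 atm) above the separated molecules at ωB97M-V/def2-TZVP//B3LYP-D3(BJ)/def2-SVP in the gas phase. And where does the step end? The ring closes with a reaction energy of -15.7 kcal/mol in free energy (harmonic, 1 atm) between the separate, relaxed molecules of the two sides at ωB97M-V/def2-TZVP//B3LYP-D3(BJ)/def2-SVP in the gas phase.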